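How far along its path does the saddle point of this step lie, and how does that stand among other steps of its kind?

Let us begin with what stands on the reacting atoms, and take the reaction as drawn: `[CH:7]#[N+:9][O-:4].[CH2:2]=[S:8]>>[CH:7]1=[N:9][O:4][CH2:2][S:8]1`. Go through the left side atom by atom. C7 carries one hydrogen, and that hydrogen is its one substituent. Its other neighbour is N9, joined to it by a triple bond. N9 bears a formal positive charge and has O4 as its other neighbour. O4 bears a formal negative charge and is a terminal atom, carrying nothing else. In the other molecule C2 is a methylene end: it carries two hydrogens and is joined to S8 by a double bond. S8 is terminal as well, with C2 as its one neighbour. Count what is there: five atoms besides hydrogen, all five of them reacting atoms, and three hydrogens, two on C2 and one on C7. There is no alkyl group, no aryl group and no ring on either molecule. Both ends of each molecule take part in the change.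

As drawn, from left to right, this step is a 1,3-dipolar cycloaddition of a nitrile oxide to a thiocarbonyl group.

Now read the right side against the left. Two bonds form. C7-S8 is a new bond between the hydrogen-bearing carbon of the nitrile oxide and the sulfur of the thiocarbonyl group. O4-C2 is a new bond between the oxygen and the methylene carbon. These two bonds tie the ends of one molecule to the ends of the other, so the drawn product is a five-membered ring, running C7, N9, O4, C2, S8 and back to C7.

No bond breaks as drawn. C7-N9, triple on the left, is a double bond on the right. S8-C2 drops to a single bond. N9-O4 is drawn single on both sides, and the formal charges on N9 and O4 are gone from the right side, where the molecule carries none. C7 keeps its hydrogen and C2 keeps both of its hydrogens. At the saddle point the reacting atoms form a ring of five atoms.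

Counted from the complex of the two partners, the energies are electronic, at B3LYP-D3(BJ)/def2-SVP in the gas phase; how far a bond has come is measured by the share made of its change in Wiberg bond order from end to end of the path. 4.9 kcal/mol is the barrier, -38.2 kcal/mol the reaction energy. The saddle point has C7-S8 at 2.46 Å (bond order 0.27) and O4-C2 at 2.33 Å (bond order 0.23). At the saddle point the two forming bonds have come 23% of their way on the mean; its class, 64 steps computed alike, has a median of 23%, with eight of ten from 18% to 24%: this step lies at that median. Cut in two at their median reaction energy, -35.4 kcal/mol, these steps part so: the more downhill half has its saddle points at a median of 20%, the other half at 24%: in this class the bonds have come less far at the saddle points of the more downhill steps; this step is of the more downhill half. The 154 classes computed alike, cut in three by their median reaction energies: in the most downhill third (-108.0 kcal/mol to -35.0 kcal/mol) the classes' saddle points lie at a median of 26%, in the middle third at 39%, in the third at the uphill end (-10.0 kcal/mol to +38.3 kcal/mol) at 51%; this step's class, at -35.4 kcal/mol, is of the first third; for related steps textbooks know this direction, the more downhill the earlier the saddle point, as the Hammond postulate. Eight of ten or more of the steps of this step's class keep within 5 points of its median; allow for as much on a next step of the class; less far the more downhill that next step is. On the same geometries the more reliable ωB97M-V/def2-TZVP puts this step's reaction energy about 7 kcal/mol lower than B3LYP-D3(BJ)/def2-SVP does, which would make it about -45 kcal/mol. At ωB97M-V/def2-TZVP the median reaction energy for this step's class would be about -45 kcal/mol in place of -35.4 kcal/mol.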